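Which bonds have to be made, and which have to give up a double bond, in `C[CH:3]=[C:6]=O.FC(F)(F)[CH:7]=[O:4]>>C[C@H:3]1[C:6](=O)[O:4][C@H:7]1C(F)(F)F`? C3-C7 forms and C6-O4 forms. C3-C6 drops to a single bond and C7-O4 drops to a single bond.

Where do these four bonds lie in the two reactants? The ketene `C[CH:3]=[C:6]=O` holds C3 and C6 in a chain of two double bonds. C3 carries a methyl group and a hydrogen, and C6 carries the ketene oxygen through a further double bond. The aldehyde `[O:4]=[CH:7]C(F)(F)F` holds C7 and O4 in its one double bond, and C7 carries a trifluoromethyl group and a hydrogen.

Which atom is joined to which at the end of the step? The drawn product `C[C@H:3]1[C:6](=O)[O:4][C@H:7]1C(F)(F)F` holds a four-membered ring of three carbons and one oxygen. Going round it, C3 is bonded to C6, C6 to O4, O4 to C7 and C7 to C3.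

What becomes of the groups on these atoms? C3 keeps its methyl group and its hydrogen, and C7 keeps its trifluoromethyl group and its hydrogen. Each of these two carbons has four different neighbours in the product and is drawn as a stereocentre. C6 keeps the ketene oxygen as a carbonyl group on the ring.

Does any atom leave, or any hydrogen move? Every atom of both reactants stands in the product, and each hydrogen stays on the carbon that bore it. Every drawn species is neutral.

No structure was relaxed in a solvent: each number there rests on single points at the gas-phase geometries and is set against the gas phase; energies are electronic, at B3LYP-D3(BJ)/def2-SVP, the barrier counted from the complex of the two partners; 0.5 kcal/mol or less counts as about the same. The calculation gives this step a barrier of 20.5 kcal/mol in the gas phase. With the conductor-like model, acetonitrile lowers the barrier by 1.6 kcal/mol; toluene lowers it by 0.9 kcal/mol. With SMD, acetonitrile lowers the barrier by 1.7 kcal/mol; toluene lowers it by 0.8 kcal/mol. For each solvent the two continuum models, the conductor-like one and SMD, give barriers within 0.5 kcal/mol of each other.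

The charges are IAO charges. The labelled atoms as drawn are C3 and C6 of the ketene and C7 and O4 of the aldehyde; C3-C7 forms, C6-O4 forms, C3-C6 drops to a single bond and C7-O4 drops to a single bond. Signs aside, the labelled atoms bear 0.17 e more charge at the transition state than at the reactant end of the path. Take the 2,962 steps computed alike whose labelled atoms bear over 0.10 e more charge, signs aside, at the transition state: in every 100 of them acetonitrile in the conductor-like model lowers the barrier in 71, leaves it about the same in 20 and raises it in 9; this step is among the 71 with the lower barrier; in SMD acetonitrile lowers this step's barrier.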